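`C[S:9]C(F)(F)F.FC(F)(F)c1cccc([C:4](=[O:8])[O:6][OH:7])c1`

The sulfur atom S9 carries two groups as drawn, a methyl group and a trifluoromethyl group. In the second molecule the carbonyl carbon C4 stands on a benzene ring, and that ring bears a trifluoromethyl group meta to C4. C4 is double-bonded to O8 and single-bonded to O6; O6 is joined to O7, and O7 carries the hydrogen H7. This chain of C4, O6, O7 and H7 makes the molecule a peracid, with O6 and O7 as its peroxide link. The reaction as drawn is `C[S:9]C(F)(F)F.FC(F)(F)c1cccc([C:4](=[O:8])[O:6][OH:7])c1>>C[S@@:9](C(F)(F)F)=[O:7].FC(F)(F)c1cccc([C:4]([OH:8])=[O:6])c1`. The step drawn here, read from left to right, is an oxidation of a sulfide or thiophene at sulfur by a peracid.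

On the left stand the sulfide and the peracid; on the right stand a sulfoxide and a carboxylic acid that carries the same substituted ring. Comparing the two sides atom by atom gives the bonds that must change. S9-O7 forms, so the sulfur atom in the sulfoxide bears three groups: the methyl group, the trifluoromethyl group and O7. O7-O6 breaks, which parts O7 from the acid. O7-H7 breaks as well, and H7-O8 forms: the hydrogen passes from the peroxide oxygen O7 to the carbonyl oxygen O8. That makes two bonds formed and two broken. Two other bonds change their order within the acid part. C4-O8, a double bond in the peracid, drops to a single bond, and O8 becomes the hydroxyl oxygen of the carboxylic acid. O6-C4, a single bond in the peracid, rises to a double bond, and O6 becomes the carbonyl oxygen. The two oxygens attached to C4 thus exchange roles. C4 keeps its bond to the ring. The methyl group on S9, both trifluoromethyl groups and the benzene ring stand unchanged on both sides. The oxygen that S9 receives is O7, the peroxide oxygen that carried H7 and lay two bonds from C4.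

Energies are electronic, at B3LYP-D3(BJ)/def2-SVP in the gas phase, counted from the complex of the two partners; how far a bond has come means the share made of its change in Wiberg bond order between the path's two ends. This step's barrier is 18.5 kcal/mol and its reaction energy -36.2 kcal/mol. At the saddle point S9-O7 measures 2.05 Å (bond order 0.50), H7-O8 measures 1.59 Å (bond order 0.17), O7-H7 measures 1.02 Å (bond order 0.69) and O7-O6 measures 1.88 Å (bond order 0.46). At the saddle point the four forming and breaking bonds have come 32% of their way on the mean; its class, 74 steps computed alike, has a median of 26%, with eight of ten from 22% to 32%: this step lies at the upper edge of that span, within a point of its end. Halved at the median of their reaction energies, -41.7 kcal/mol, these steps show a median of 24% at the saddle points of the more downhill half and of 28% in the other half: in this class the bonds have come less far at the saddle points of the more downhill steps; this step is of the less downhill half. Three classes, computed alike and ordered by their median reaction energies, each with that median and, behind it, the median of how far the bonds have come at its saddle points: this step's own class, 74 steps: -41.7 kcal/mol, 26%; 153 steps of the kind a hetero-Diels-Alder reaction of a heterodiene with an alkene: -28.7 kcal/mol, 36%; 108 steps of the kind a retro-Diels-Alder loss of an alkene from a bicyclooctadiene to an arene: -5.2 kcal/mol, 51%. Within 6 points of the median of this step's class: there lie eight of ten or more of its steps, and so much a next step of the class has to allow for; less far the more downhill that next step is. A basis as small as def2-SVP describes oxidised sulfur poorly. With the geometries unchanged, a better level, ωB97M-V/def2-TZVP, gives this step a reaction energy of -45.0 kcal/mol. At ωB97M-V/def2-TZVP the median reaction energy for this step's class would be about -52 kcal/mol in place of -41.7 kcal/mol.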